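`c1ccc([N+:3](=[CH2:9])[O-:8])cc1.NC(=O)[CH:7]=[CH2:6]>>NC(=O)[C@H:7]1[CH2:9][N:3](c2ccccc2)[O:8][CH2:6]1`

`CC[N+:3](=[CH2:9])[O-:8].NC(=O)[CH:7]=[CH2:6]>>CC[N:3]1[CH2:9][C@@H:7](C(N)=O)[CH2:6][O:8]1`

One class holds both reactions shown: taken from left to right as drawn, either one is a 1,3-dipolar cycloaddition of a nitrone to an alkene.

One group separates the two drawings: the phenyl member has a phenyl ring on N3, and the ethyl member has an ethyl group there. On the left-hand side of each reaction stand two molecules. One is the nitrone, with a double bond between N3 and the methylene carbon C9, a formal positive charge on N3, and O8 bonded to N3 with a formal negative charge. The other is the alkene, with its double bond between C6 and C7 and a carbamoyl group on C7. On the right-hand side of each stands one neutral molecule, a ring of five atoms running N3, C9, C7, C6, O8. In both members two bonds form: C9-C7 and O8-C6 are new. C9-N3 drops to a single bond, C7-C6 drops to a single bond, and the two formal charges are gone. The changed group is bonded directly to N3 on both sides. On the left, that places it on an atom of a double bond that is lost. On the right, it sits on the ring nitrogen, next to C9 and O8, the atoms that carry the new bonds to each other's partners in the ring.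

For both members the reaction energy is taken between the separate, relaxed molecules of the two sides, right-hand side less left-hand side; the reaction energies compared are electronic ones, from the single level B3LYP-D3(BJ)/def2-SVP; which member has the lower, that is the more negative, reaction energy is said only for differences above 1.0 kcal/mol; in the solvent model no structure is relaxed again: reactants and products stand as optimised in the gas phase.

The phenyl member's reaction energy in the gas phase amounts to -36.9 kcal/mol, the ethyl member's to -32.4 kcal/mol: the phenyl member is lower in reaction energy by 4.5 kcal/mol.

Taken in a conductor-like polarizable continuum model of toluene, the reaction energy is -34.3 kcal/mol in the phenyl member's case and -29.2 kcal/mol in the ethyl member's; the phenyl member's reaction energy is the lower of the two, by 5.1 kcal/mol.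

Run the ethyl member's reaction forwards and the phenyl member's backwards, on paper: the energy of that exchange is the ethyl member's reaction energy less the phenyl member's.

The shifts from the gas phase to the conductor-like model of toluene are +2.6 kcal/mol (the phenyl member) and +3.2 kcal/mol (the ethyl member); the difference was +4.5 kcal/mol and becomes +5.1 kcal/mol: a change of 0.6 kcal/mol.

From 353 reactions of this class 286 pairs were formed and counted: 0.4 kcal/mol is the median size of a difference's change, 2.1 kcal/mol that of a reaction energy's shift; in eight pairs out of ten the change is 0.7 kcal/mol or less; a lower member can be named in the gas phase in 195 pairs: in the conductor-like model of toluene the same member is lower in 176, the other in none, and the call is too close in 19; that count includes this pair.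

For one more pair from the class, take the difference in the conductor-like model of toluene to be its value in the gas phase: within 0.7 kcal/mol of that value eight times out of ten; in 176 of the 195 ranked pairs the lower member stays the same; for a single reaction energy the median shift is 2.1 kcal/mol, two times the difference's 0.4 kcal/mol or more; the accuracy of the continuum model is not what these counts test.

The rule, applied to this pair, misses by 0.6 kcal/mol, within the 0.7 kcal/mol allowed; in the gas phase as in the conductor-like model of toluene, the lower reaction energy belongs to the phenyl member.

How often such an estimate holds was counted on some computed cases of the class; for further cases it may hold less often.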